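Which bonds change in the step `CC(=O)[N-:9]/[N+:3](C)=[N:6]/C.COC(=O)O[CH:4]=[CH2:1]>>COC(=O)O[C@@H:4]1[N:9](C(C)=O)[N:3](C)[N:6](C)[CH2:1]1`, and what does its computed barrier say for a further step of the same class?

The step drawn here, read from left to right, is a 1,3-dipolar cycloaddition of an azimine to an alkene.

Two new bonds have to be made: N6-C1 forms, and N9-C4 forms. Two bonds drawn double on the left are drawn single on the right: N6-N3 drops to a single bond, and C1-C4 drops to a single bond.

The azimine `C/[N:6]=[N+:3](\C)[N-:9]C(C)=O` is an open chain of three nitrogen atoms, N9, N3 and N6. N9 is the end that carries an acetyl group and the formal negative charge. N3 is the middle atom, with a methyl group and the formal positive charge. N6 is the other end and also carries a methyl group.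

The alkene `[CH2:1]=[CH:4]OC(=O)OC` is methyl vinyl carbonate. Its C1 is a methylene end with two hydrogens, and its C4 carries one hydrogen and the oxygen of the methoxycarbonyloxy group.

The product `COC(=O)O[C@H:4]1[CH2:1][N:6](C)[N:3](C)[N:9]1C(C)=O` has a saturated ring of five atoms, running from N9 through N3, N6, C1 and C4 back to N9. All three nitrogen atoms are drawn neutral there. The acetyl-bearing nitrogen N9 is bonded to the oxygen-bearing carbon C4, and the methyl-bearing nitrogen N6 to the methylene carbon C1. C4 now has four different neighbours, namely N9, C1, the carbonate oxygen and a hydrogen, and it is drawn with a defined configuration.

A barrier is counted from the separated molecules; one level serves throughout, B3LYP-D3(BJ)/def2-SVP, and the energies are electronic; no structure was relaxed in a solvent model: each such model acts on the gas-phase geometries as they are. This step's numbers are for its exo transition state. This step's barrier is 8.7 kcal/mol in a conductor-like polarizable continuum model of acetonitrile and 7.3 kcal/mol in the SMD (solvation model based on density) continuum model of acetonitrile: a change of -1.4 kcal/mol. Looking at all 224 counted steps of this class, the median of the shifts is -0.7 kcal/mol, and -1.2 kcal/mol to -0.3 kcal/mol is the span of eight in ten; this step belongs to those counted and lies below that span. Turning to a further step of this class, to get the barrier in the SMD model of acetonitrile, take 0.7 kcal/mol off the one in the conductor-like model of acetonitrile, the margin being 0.5 kcal/mol, the span's greatest distance from the median; the margin takes up the spread of the shift: how near a continuum model comes to a real solvent is another matter; at 0.5 kcal/mol the margin is over half of the median's 0.7 kcal/mol: the rule says which way the barrier shifts rather than how far. For the step at hand, 8.7 kcal/mol less 0.7 kcal/mol gives 8.0 kcal/mol, and the calculation in the SMD model of acetonitrile has 7.3 kcal/mol, so that 0.7 kcal/mol lies between the two, outside the margin; the barrier in the conductor-like model of acetonitrile, left as it is, lies 1.4 kcal/mol from the value computed in the SMD model of acetonitrile. On the same geometries the more reliable ωB97M-V/def2-TZVP puts this step's gas-phase barrier 7.5 kcal/mol higher than B3LYP-D3(BJ)/def2-SVP does.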